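The drawn reaction is `C[C@H]1O[C@@H](c2coc(=O)[nH]c2=O)[C@H](O)[C@@H]1[OH:5].CC(C)[C:8](=O)[n+:3]1ccc(N2CCCC2)cc1.CC(=O)[O-:4]>>CC(C)[C:8](=O)[O:5][C@H]1[C@@H](O)[C@H](c2coc(=O)[nH]c2=O)O[C@@H]1C.CC(=O)[OH:4].c1c[n:3]ccc1N1CCCC1`.

The substrate carries two ring hydroxyl groups, and the labelled one is O5-H5. The isobutyryl pyrrolidinopyridinium has its carbonyl carbon C8 joined to the ring nitrogen N3, which bears the formal positive charge. The acetate carries its negative formal charge on O4. On the right-hand side of the drawing O5-C8 forms, H5-O4 forms, C8-N3 breaks and O5-H5 breaks.

In kind, the step is an acyl transfer from an acyl pyridinium ion to an alcohol, with a carboxylate taking the proton.

What barrier should these partners face? The forecaster was given the drawings, the changing bonds, the method and what was asked, but no number. The forecaster pictured the reactants as a tightly bound ion pair in the gas phase. It reasoned that this contact would stabilise them and cost some of the reactivity at C8. It reasoned that charge neutralisation would still hold the barrier down. It thought the pyrrolidino group would temper the electrophilicity of C8. It judged that the branched isobutyryl group and the neighbours of the ring hydroxyl would each raise the barrier slightly. The forecaster concluded with one value for the barrier from these factors.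

How should the two bonds at O5 look at the transition state? The forecaster reasoned that an alcohol would be a much weaker acid than acetic acid. It expected H5 to move only once O5 had substantial bonding to C8. That bonding should make the hydroxyl much more acidic. The forecaster expected O5-C8 to be partly formed at the saddle point. It expected H5 to be roughly shared there and somewhat stretched from O5. It guessed one length for O5-C8 and one for O5-H5.

What do the energies say? Both energies and geometries rest on a neural network potential named OrbMol v2. The potential aims to copy ωB97M-V with def2-TZVPD. A small network trained on similar steps at the potential's target DFT level corrected the electronic energies. Gas-phase electronic energy is meant, measured from the minimum on the reactant side; at the start of the path the molecules lie together as one complex. This step carries a reaction energy that comes to -11.8 kcal/mol, from one end of the path to the other, the products lying together as one complex. For the height of the saddle point, the calculation shows a 9.3 kcal/mol barrier. The blind guess of 11.0 kcal/mol for the barrier lies 1.7 kcal/mol over the calculated value. Only one starting conformer and arrangement of the partners was followed.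

Now the geometry. Wiberg bond orders are those of GFN2-xTB.

The bond between O5 and C8 comes up here. Computed geometries place O5-C8 at 1.37 Å in the path's last minimum. Beside it stands an O5-C8 bond order of 0.25 in the transition state, with O5-C8 of length 2.06 Å at the saddle. The guess of 1.72 Å for O5-C8 is 0.34 Å shorter than the calculated value.

What of the pyridine nitrogen? The calculation records C8-N3 at 1.46 Å at the reactant end of the path and C8-N3 at 1.52 Å in the transition state. The matching figure is a C8-N3 bond order of 0.84.

On the acetate side, the optimised structures carry H5-O4 at 0.98 Å at the path's product end and H5-O4 at 1.13 Å in the transition structure. The companion figure is an H5-O4 bond order of 0.54.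

That leaves the hydroxyl proton. Its bond to O5 appears as O5-H5 at 0.99 Å at the reactant end. The saddle point structure has an O5-H5 bond order of 0.28 in the transition state, with O5-H5 of length 1.30 Å at the saddle. The forecast of 1.20 Å for O5-H5 is 0.10 Å shorter than the calculated value. Proton transfer runs ahead of O5-C8 bonding at this saddle, against the guess that H5 would move only once that bonding was substantial. The electronic energies contain no zero-point energy, while a hydrogen moves in this step. A hydrogen bond that is not drawn joins a hydroxyl hydrogen that stays on its atom to an oxygen (two bonds from O4) at all three points. The path ends with the pyridine off the carbon, and a shallow adduct in between cannot be ruled out at the reference level.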